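Formyl member: `O=C[C:5]1=[CH:9][C:8](=O)[C:10](=[O:6])[O:4]1>>O=C[C:5]([CH:9]=[C:8]=O)=[O:4].[C-:10]#[O+:6]`

Difluoromethyl member: `FC(F)[C:5]1=[CH:9][C:8](=[O:2])[C:10](=[O:6])[O:4]1>>FC(F)[C:5]([CH:9]=[C:8]=[O:2])=[O:4].[C-:10]#[O+:6]`

The pair shown is made of two reactions of a single class: each time, from left to right as drawn, a loss of carbon monoxide from a furan-2,3-dione to an alpha-oxoketene.

Same in both reactions: the left-hand side is one molecule, a five-membered ring of O4, C5, C9, C8 and C10, and the right-hand side is two molecules, an open chain and carbon monoxide. C10 and O6 make up the carbon monoxide; O4, C5, C9 and C8 belong to the chain. Two bonds break, O4-C10 and C10-C8, and the ring is gone on the right. O4-C5 rises to a double bond, a carbonyl at C5. C8-C9 rises to a double bond, which gives the ketene end of the chain. C10-O6 rises to a triple bond, and C9-C5 drops to a single bond.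

The one change between the members is the group on C5: a formyl group in the formyl member, a difluoromethyl group in the difluoromethyl member. It is bonded to C5 on both sides. C5 is a ring carbon between O4 and C9 on the left and a carbonyl carbon bonded to C9 on the right, so the group sits directly on an atom whose bonds change. From C5, both C8 and C10 are two bonds off in the ring.

One definition serves both members: right-hand side less left-hand side, taken between the separate, relaxed molecules of the two sides; what is compared throughout is the electronic reaction energy in the gas phase; the four numbers rest on the structures optimised at B3LYP-D3(BJ)/def2-SVP; lower means further towards the negative; at 1.0 kcal/mol or less apart, two reaction energies are too close to call. The formyl member has a reaction energy of 8.0 kcal/mol at M06-2X/def2-TZVP, the difluoromethyl member one of 10.0 kcal/mol: a difference of 2.0 kcal/mol, and the formyl member lies lower. At ωB97M-V/def2-TZVP the formyl member shows a reaction energy of 7.8 kcal/mol, the difluoromethyl member one of 9.9 kcal/mol; the two differ by 2.1 kcal/mol, with the formyl member the lower. On paper, the difluoromethyl member's reaction forwards and the formyl member's backwards add up to an exchange, whose energy is the difluoromethyl member's reaction energy less the formyl member's. From M06-2X/def2-TZVP to ωB97M-V/def2-TZVP, -0.2 kcal/mol is the shift of the formyl member's reaction energy and -0.1 kcal/mol that of the difluoromethyl member's; the difference was +2.0 kcal/mol and becomes +2.1 kcal/mol: a change of 0.1 kcal/mol. For this class the count runs over 391 pairs, which draw on 284 reactions: a reaction energy shifts by 0.7 kcal/mol in the median, a difference by 0.2 kcal/mol (sizes only); eight in ten differences change by 0.8 kcal/mol at most; 229 pairs can be ranked at M06-2X/def2-TZVP, and at ωB97M-V/def2-TZVP the ranking is unchanged in 212, reversed in none and lost, as too close, in 17; the pairs counted for the class include this pair. For one more pair from the class, the difference at M06-2X/def2-TZVP serves as the estimate at ωB97M-V/def2-TZVP, to within 0.8 kcal/mol eight times out of ten; the ranking is kept in 212 of 229 ranked pairs; single reaction energies are shifted at least twice as much, 0.7 kcal/mol against 0.2 kcal/mol in the median; whether either level is right in itself, these counts do not say. Carried over unchanged, this pair's difference would be off by 0.1 kcal/mol, within the 0.8 kcal/mol allowed; and the formyl member keeps the lower reaction energy from M06-2X/def2-TZVP to ωB97M-V/def2-TZVP.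

How often such an estimate holds was counted on some computed cases of the class; for further cases it may hold less often.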